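`CC[C:4]([CH2:7]C)([O-:2])[C:6](COC)=[O:9]`

The bonds at stake are C7-C6 and C4-C7, and we start by putting the whole step on the board: `CC[C:4]([CH2:7]C)([O-:2])[C:6](COC)=[O:9]>>CC[C:4](=[O:2])[C@@:6](COC)([CH2:7]C)[O-:9]`. Reading from left to right, C7-C6 forms and C4-C7 breaks. C7 is the methylene carbon of one of the two ethyl groups on C4, so that ethyl group leaves C4 and ends up on C6. On the left, O2 bears the formal negative charge and C6 is a carbonyl carbon, double-bonded to O9. On the right, the roles of the two oxygens are swapped: O2-C4 rises to a double bond, C6-O9 drops to a single bond, and the negative charge stands on O9. The methoxymethyl arm stays on C6 throughout.

The step drawn here, read from left to right, is an alpha-ketol rearrangement of an alkoxide, a carbon group passing from the carbinol carbon to the carbonyl carbon.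

So what do we want to ask? How high is the saddle point between these two structures? From which point do we begin the count? And what becomes of the number when we keep the structures and change the level of theory?

We begin by agreeing a convention for the board: unless the sentence names something else, read every energy as electronic energy at ωB97M-V/def2-TZVP on geometries from B3LYP-D3(BJ)/ma-def2-SVP (with p functions on hydrogen) in a conductor-like polarizable continuum model of water and every barrier as measured from the reactant at its lowest located minimum; the geometries were optimised in that medium too. For this step, the calculation finds a barrier that comes to 23.1 kcal/mol in electronic energy above the reactant at its lowest located minimum at ωB97M-V/def2-TZVP//B3LYP-D3(BJ)/ma-def2-SVP (with p functions on hydrogen) in a conductor-like polarizable continuum model of water.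

Now the starting point. The path through the saddle point has an end of its own on the reactant side, and we can begin the count there too. Counting from that end, we have a barrier that comes to 23.0 kcal/mol in electronic energy above the minimum at the reactant end of the path at ωB97M-V/def2-TZVP//B3LYP-D3(BJ)/ma-def2-SVP (with p functions on hydrogen) in a conductor-like polarizable continuum model of water.

Now the level of theory. Keeping the structures of the saddle point and of the minima on both sides as B3LYP-D3(BJ)/ma-def2-SVP (with p functions on hydrogen) gave them, the barrier in electronic energy above the reactant at its lowest located minimum in a conductor-like polarizable continuum model of water is 19.6 kcal/mol at B3LYP-D3(BJ)/ma-def2-SVP (with p functions on hydrogen), 17.9 kcal/mol at B3LYP-D3(BJ)/def2-TZVP, 19.6 kcal/mol at PBE0-D3(BJ)/def2-TZVP, 22.7 kcal/mol at ωB97X-D/def2-TZVP and 23.1 kcal/mol at ωB97M-V/def2-TZVP.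

Finally, where does the step lead? The step ends with a reaction energy that comes to -1.4 kcal/mol in electronic energy between the minima at the two ends of the path at ωB97M-V/def2-TZVP//B3LYP-D3(BJ)/ma-def2-SVP (with p functions on hydrogen) in a conductor-like polarizable continuum model of water. It also carries a reaction energy that comes to -2.2 kcal/mol in electronic energy between the minima at the two ends of the path at B3LYP-D3(BJ)/ma-def2-SVP (with p functions on hydrogen) in a conductor-like polarizable continuum model of water.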